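The reaction `C[C:10]1=[C:9](c2ccncc2)[C:7](=[O:6])[C:1](=[O:4])[O:2]1>>C[C:10]([C:9](c1ccncc1)=[C:7]=[O:6])=[O:2].[C-:1]#[O+:4]` starts from a five-membered ring of O2, C1, C7, C9 and C10 that carries a methyl group on C10 and a pyridine ring on C9, the latter bonded through the carbon opposite the pyridine nitrogen. As drawn, from left to right, this step is a loss of carbon monoxide from a furan-2,3-dione to an alpha-oxoketene. In the reactant, C9 and C10 share a carbon-carbon double bond, and O2 links C10 to C1. C1 is the carbonyl carbon of a cyclic ester, with O4 as its carbonyl oxygen, and C7 is a ketone carbon bearing O6. The carbonyl carbons C1 and C7 are directly bonded. Two bonds break, O2-C1 and C1-C7, and these are the two bonds that hold C1 in the ring. C1 leaves with O4 as carbon monoxide, drawn with a triple bond between them, a formal negative charge on C1 and a formal positive charge on O4. O2-C10 rises to a double bond, which creates an acetyl group from C10, O2 and the methyl group. C9-C10 drops to a single bond. C7-C9 rises to a double bond, and C7 ends bonded to two atoms, C9 and O6, each by a double bond. A barrier is counted from the reactant at its lowest located minimum; all barriers rest on electronic energies from B3LYP-D3(BJ)/def2-SVP; every structure stays as optimised in the gas phase; a solvent model changes the energy alone. The barrier of this step is 32.5 kcal/mol in the gas phase, 34.2 kcal/mol in a conductor-like polarizable continuum model of toluene: the change of medium shifts the barrier by +1.7 kcal/mol. Taking the 368 counted steps of the class together, this change of medium moves the barrier by +1.7 kcal/mol in the median; +0.9 kcal/mol to +2.0 kcal/mol covers eight of ten steps; this step is one of the counted; it lies within that span. When a further step of the class is taken up, its barrier in the gas phase plus 1.7 kcal/mol stands for the one in the conductor-like model of toluene; the margin on that is 0.8 kcal/mol, the farthest that the span runs from its median; what the margin covers is the shift's spread among the counted steps, not a model's error. For the step at hand, 32.5 kcal/mol plus 1.7 kcal/mol gives 34.2 kcal/mol, the very value computed in the conductor-like model of toluene, to the tenth; without the 1.7 kcal/mol of the rule the gap is 1.7 kcal/mol.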